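The ring carbons carry their atom labels in the reaction as drawn: `CC(=O)[C:8]1=[CH:4][CH2:3][CH:5]=[C:1](C)[CH2:9]1>>CC(=O)[c:8]1[cH:4][cH:3][cH:5][c:1](C)[cH:9]1.[H][H]`. As drawn, from left to right, this step is a loss of dihydrogen from a cyclohexa-1,4-diene to an arene. One bond has to form, H3-H9, and two have to break, H3-C3 and C9-H9. The reactant is a six-membered carbon ring with two double bonds, C4-C8 and C1-C5, and two methylene carbons, C3 and C9, which stand across the ring from each other. C3 lies between C4 and C5 and carries H3 and another hydrogen. C9 lies between C8 and C1 and carries H9 and another hydrogen. C8 bears an acetyl group and C1 bears a methyl group, with C9 as the ring carbon between those two groups. The products are dihydrogen, made of H3 and H9, and an arene in which C3 and C9 each carry one hydrogen. In that arene ring C3-C4, C3-C5, C8-C9 and C9-C1 gain double-bond character, and C4-C8 and C1-C5, drawn double in the reactant, become arene ring bonds. Nothing was optimised in a solvent model: the gas-phase geometries are kept, and the energy in such a model is computed on them as they are; every barrier here is an electronic energy at B3LYP-D3(BJ)/def2-SVP; barriers are heights above the reactant at its lowest located minimum. The barrier of this step is 46.5 kcal/mol in the gas phase, 46.4 kcal/mol in a conductor-like polarizable continuum model of toluene: a change of -0.1 kcal/mol. Looking at all 117 counted steps of this class, the shifts centre on a median of -0.2 kcal/mol, with eight of ten inside -0.3 kcal/mol to -0.1 kcal/mol; this step is one of the counted; it lies at the upper edge of that span. When a further step of the class is taken up, the estimate of the barrier in the conductor-like model of toluene is the value in the gas phase less 0.2 kcal/mol; the margin on that is 0.1 kcal/mol, the farthest that the span runs from its median; that margin is on the change of medium alone. With this step's own numbers the rule reads 46.5 kcal/mol less 0.2 kcal/mol, or 46.3 kcal/mol; computed in the conductor-like model of toluene, the barrier is 46.4 kcal/mol; the two lie 0.1 kcal/mol apart, inside the margin; with nothing taken off the gap would be the same, 0.1 kcal/mol.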